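Student: In this ketene with an aminoethanol chain, how does a carbon end up moving from one carbon to another, and what does that cost?

Tutor: Let us begin with what the drawing shows. The reactant is `C[C:2](=[C:3]=[O:4])[NH:7][CH2:5][CH2:6]O`. C2 carries a methyl group, the nitrogen N7 and a double bond to C3; C3 in turn is doubly bonded to the oxygen O4, so C2, C3 and O4 make up a cumulated unit. N7 bears one hydrogen and is joined to the methylene carbon C5. C5 is joined to a second methylene carbon, C6, and C6 holds the hydroxyl group. Now the product, `C/[C:2](=[C:3](\[O-:4])[CH2:6]O)[NH+:7]=[CH2:5]`. There C6, still with its hydroxyl group, is attached to C3. C5 has stayed on N7 as a terminal methylene end, drawn with a double bond to a positively charged nitrogen, and O4 is drawn as a singly bonded oxygen with a negative charge.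

Reading one drawing against the other gives the list of changes. C6-C3 forms. C6-C5 breaks. C5-N7 rises to a double bond, and C3-O4 drops to a single bond. The hydroxymethyl carbon is the atom that moves: it leaves C5 and arrives at C3, while N7 and C2 hold the rest of the chain in place.

That leaves the things a drawing cannot tell. Where do C6, C5 and C3 stand at the start of the stretch in which the bonds change, and what has the energy come to there? Where along that stretch does the transition state lie? How do the two bonds at C6 look near it? And how high is the barrier?

Two conventions before any number. For the bonding, bond orders are Wiberg bond orders in the IAO basis and charges are IAO charges. For the energies, unless something else is named, an energy here is an electronic energy at B3LYP-D3(BJ)/def2-SVP in the gas phase, and a barrier is counted from the minimum at the reactant end of the path.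

Look at C6 and its two partners near the reactant end of the stretch. The calculation finds that at 5% of the stretch of the path in which the bonds change the electronic energy at B3LYP-D3(BJ)/def2-SVP in the gas phase is 22.4 kcal/mol above the minimum at the reactant end of the path, with C6-C3 at 2.46 Å (bond order 0.04), C6-C5 at 1.72 Å (0.89).

Next, keep your eye on the same two distances and walk on toward the middle of the stretch, where C6 has a partner on either side. In the computed path, at 50% of that stretch the energy is 51.9 kcal/mol, with C6-C3 at 2.09 Å (bond order 0.42), C6-C5 at 2.20 Å (0.37).

Where is the saddle point? On this scale, the transition state lies at 48% of the stretch of the path in which the bonds change. As for its character, judged by how far the bond changes have come, the transition state is central.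

Do the two bonds at C6 change at the same place on the path? For the old bond, C6-C5 reaches half of its change at 41% of the stretch of the path in which the bonds change. For the new bond, C6-C3 reaches half of its change at 54% of that stretch. Is there any resting place for C6 on the way across? As computed, the path runs in one stage.

Now your last question, the cost. The top of this path corresponds to a 52.0 kcal/mol barrier in electronic energy above the minimum at the reactant end of the path at B3LYP-D3(BJ)/def2-SVP in the gas phase. A single-point energy on the same geometries yields a 57.2 kcal/mol barrier in electronic energy above the minimum at the reactant end of the path at ωB97M-V/def2-TZVP//B3LYP-D3(BJ)/def2-SVP in the gas phase.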